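Which groups sit at the reacting atoms? In `COC(=O)[c:6]1nc[cH:4][n:8][n:9]1`, a six-membered ring of three nitrogen atoms and three carbon atoms, C6 carries the methyl ester group and has two ring nitrogens as neighbours: N9 and an unlabelled one. C4 carries a hydrogen, and its ring neighbours are N8 and an unlabelled carbon that also bears a hydrogen. N8 and N9 carry no substituent and are bonded to each other.

What sits on the other partner? `CC(C)[C:3]#[CH:1]` is a terminal alkyne: C1 bears a hydrogen, C3 bears an isopropyl group, and a triple bond joins the two.

What stands on the two sides of the step? The whole step is `COC(=O)[c:6]1nc[cH:4][n:8][n:9]1.CC(C)[C:3]#[CH:1]>>COC(=O)[c:6]1nc[cH:4][c:3](C(C)C)[cH:1]1.[N:8]#[N:9]`.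

The step drawn here, read from left to right, is a Diels-Alder reaction of a triazine or pyridazine with an alkyne in which dinitrogen leaves in the same kinetic step.

From the saddle point the path followed at this level leads down to the aromatic ring and dinitrogen and passes the bicyclic adduct's geometry without stopping at a minimum.

Which bonds are new on the product side? C6-C1 forms and C4-C3 forms. These two carbon-carbon bonds join the alkyne's two carbons to ring atoms that lie across from each other.

Which bonds are gone? C6-N9 breaks and N8-C4 breaks. These two breaks cut N8 and N9 out of the ring, and the pair, still bonded to each other, is the dinitrogen `[N:8]#[N:9]`.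

What ring stands on the product side? `COC(=O)[c:6]1nc[cH:4][c:3](C(C)C)[cH:1]1` is a pyridine, a six-membered ring of five carbon atoms and one nitrogen atom. C1 and C3 are neighbouring members of that ring, in the places that N9 and N8 held in the reactant ring.

The geometries come from B3LYP-D3(BJ)/def2-SVP and stay the same at both levels; by reaction energy is meant the difference between the separate, relaxed molecules of the two sides; electronic energies in the gas phase are used throughout.

This step's reaction energy reads -104.6 kcal/mol at B3LYP-D3(BJ)/def2-SVP and -106.3 kcal/mol at ωB97M-V/def2-TZVP; that is a shift of -1.7 kcal/mol.

For this class (156 counted steps), the median shift is -2.1 kcal/mol, with eight of ten between -3.2 kcal/mol and -1.1 kcal/mol; this step is among those counted and lies inside that span.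

For a further step in this class, take 2.1 kcal/mol off the value at B3LYP-D3(BJ)/def2-SVP, and the result estimates that step's reaction energy at ωB97M-V/def2-TZVP, with a margin of 1.1 kcal/mol (how far that span reaches from its median); it is the shift's spread that the margin measures: how near either level comes to the true value is another matter.

On this step: -104.6 kcal/mol less 2.1 kcal/mol gives -106.7 kcal/mol, where ωB97M-V/def2-TZVP gives -106.3 kcal/mol, 0.4 kcal/mol away, inside the margin.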